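Question: for the cycloaddition `CO[C:5]1=[CH:9]C[CH:3]=[CH:2]1.O=C/[CH:8]=[CH:4]/Cl>>CO[C:5]1=[CH:2][C@H:3]2C[C@@H:9]1[C@@H:4](Cl)[C@@H:8]2C=O`, how high is the barrier, and how does the number differ among the levels applied to the same set of optimised geometries?

Answer. Start with the groups on the reacting atoms. In `CO[C:5]1=[CH:9]C[CH:3]=[CH:2]1` a five-membered carbon ring holds two double bonds, C9-C5 and C2-C3, joined through the single bond C5-C2. C5 bears a methoxy group. C9 and C3, the two outer carbons of this unit, are both attached to the ring's one methylene group. In `O=C/[CH:8]=[CH:4]/Cl` the double bond C4-C8 carries a chlorine atom on C4 and an aldehyde group on C8, placed trans across it.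

The product `CO[C:5]1=[CH:2][C@H:3]2C[C@@H:9]1[C@@H:4](Cl)[C@@H:8]2C=O` tells which bonds change. C9-C4 forms and C3-C8 forms. C9-C5 drops to a single bond, C2-C3 drops to a single bond and C4-C8 drops to a single bond. C5-C2 rises to a double bond, and the methoxy group stays on C5. The chlorine-bearing carbon thus ends up next to C9, the neighbour of the methoxy-bearing carbon, and the aldehyde-bearing carbon next to C3. The methylene group becomes a one-carbon bridge between C9 and C3.

At the saddle point the reacting atoms form a ring of six atoms, in the exo arrangement, with the aldehyde group s-cis to the C4-C8 double bond. The saddle point and the minima on both sides were optimised at B3LYP-D3(BJ)/def2-SVP in the gas phase; each other level is a single point on those geometries.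

How high is the barrier, and what does the reaction release? A convention comes before any energy: barriers are counted from the separated molecules; unless something else is named they are given in electronic energy, in the gas phase, at B3LYP-D3(BJ)/def2-SVP. The search at the geometry's own level yields a barrier in electronic energy above the separated molecules at B3LYP-D3(BJ)/def2-SVP in the gas phase that comes to 5.7 kcal/mol. Beside it stands a -29.4 kcal/mol reaction energy in electronic energy between the separate, relaxed molecules of the two sides at B3LYP-D3(BJ)/def2-SVP in the gas phase.

What does the other basis set give with the same functional? The single points give a barrier in electronic energy above the separated molecules at B3LYP-D3(BJ)/def2-TZVP//B3LYP-D3(BJ)/def2-SVP in the gas phase that comes to 10.8 kcal/mol. Against the starting number, in electronic energy in the gas phase, the change from B3LYP-D3(BJ)/def2-SVP to B3LYP-D3(BJ)/def2-TZVP//B3LYP-D3(BJ)/def2-SVP raises the barrier, counted from the separated molecules, by 5.1 kcal/mol. The product side comes with a -21.4 kcal/mol reaction energy in electronic energy between the separate, relaxed molecules of the two sides at B3LYP-D3(BJ)/def2-TZVP//B3LYP-D3(BJ)/def2-SVP in the gas phase.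

Next in the list, the calculation finds a barrier in electronic energy above the separated molecules at M06-2X/def2-TZVP//B3LYP-D3(BJ)/def2-SVP in the gas phase that comes to 13.6 kcal/mol. As for the shift, in electronic energy in the gas phase, the change from B3LYP-D3(BJ)/def2-SVP to M06-2X/def2-TZVP//B3LYP-D3(BJ)/def2-SVP raises the barrier, counted from the separated molecules, by 7.9 kcal/mol. The accompanying value is a -28.2 kcal/mol reaction energy in electronic energy between the separate, relaxed molecules of the two sides at M06-2X/def2-TZVP//B3LYP-D3(BJ)/def2-SVP in the gas phase.

Two range-separated levels remain. One of them has a barrier in electronic energy above the separated molecules at ωB97M-V/def2-TZVP//B3LYP-D3(BJ)/def2-SVP in the gas phase that comes to 13.5 kcal/mol. Here in electronic energy in the gas phase, the change from B3LYP-D3(BJ)/def2-SVP to ωB97M-V/def2-TZVP//B3LYP-D3(BJ)/def2-SVP raises the barrier, counted from the separated molecules, by 7.8 kcal/mol. With it goes a -31.8 kcal/mol reaction energy in electronic energy between the separate, relaxed molecules of the two sides at ωB97M-V/def2-TZVP//B3LYP-D3(BJ)/def2-SVP in the gas phase.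

For the other, the result is a barrier in electronic energy above the separated molecules at ωB97X-D/6-311+G(d,p)//B3LYP-D3(BJ)/def2-SVP in the gas phase that comes to 13.0 kcal/mol. In electronic energy in the gas phase, the change from B3LYP-D3(BJ)/def2-SVP to ωB97X-D/6-311+G(d,p)//B3LYP-D3(BJ)/def2-SVP raises the barrier, counted from the separated molecules, by 7.3 kcal/mol. The energy of the overall change is computed as a -31.7 kcal/mol reaction energy in electronic energy between the separate, relaxed molecules of the two sides at ωB97X-D/6-311+G(d,p)//B3LYP-D3(BJ)/def2-SVP in the gas phase.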